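Let us write the step on the board: `N1(CCC)N=C2[C@H]([C@@H]1c1ccccc1)C[N:2](C/C2=C\c1ccccc1)C.C[CH2:9][Br:3]>>CCCN1N=C2/C(=C/c3ccccc3)C[N@+:2](C)([CH2:9]C)C[C@H]2[C@@H]1c1ccccc1.[Br-:3]`. We begin with the neighbours of the reacting atoms. N2 is a ring nitrogen of the substrate, and it carries a methyl group and two ring methylene carbons. One of those methylene carbons is bonded to the carbon bearing the benzylidene group, the other to a ring-fusion carbon. C9 is the methylene carbon of the bromoethane, and it carries a methyl group and Br3.

What happens here is a displacement of halide from an alkyl halide by a tertiary amine.

So we have one bond to make and one to lose: N2-C9 forms and C9-Br3 breaks. In the product N2 bears four carbons and a positive charge, and Br3 stands alone as bromide.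

What would one expect from the drawing alone? The forecaster reasoned that two neutral partners must become a charged pair, and that electrostatics alone would pay for the separation. It thought N2 should be a good nucleophile. The forecaster argued that the ring carbons around N2 and the methyl group on C9 would hinder the backside approach. It judged bromide a good leaving group, which should ease the barrier. The forecaster reasoned that Br3 should remain close to C9, but that C9-Br3 would stretch to create ionic character. It thought the hindrance at N2 would keep N2-C9 from shortening toward its final length.

Now we turn to the transition state and its two bonds. In the optimised structure we find N2-C9 at 1.99 Å and C9-Br3 at 2.52 Å in the transition state. For reference, the calculation places C9-Br3 at 1.96 Å at the path's reactant end and N2-C9 at 1.52 Å in the path's last minimum.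

The blind forecast of 2.05 Å for N2-C9 at the saddle turned out 0.06 Å too long. On the leaving side, the forecast of 2.50 Å for C9-Br3 ended up 0.02 Å too short.

Wiberg bond orders and charges come from GFN2-xTB. The computed saddle point has an N2-C9 bond order of 0.36 in the transition structure beside a C9-Br3 bond order of 0.52.

How straight is the attack? The atoms N2, C9 and Br3 span an angle N2-C9-Br3 of 162° at the saddle point.

Which partner gives electrons? The substrate has given up charge at the transition state, and the bromoethane has taken up charge at the transition state.

How high does this saddle point stand? We need an energy now: the scale is gas-phase electronic energy, from the complex of the two partners, except where stated.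

Geometries and energies were computed with OrbMol v2, which is a neural network potential.

The calculation arrives at a barrier that comes to 27.0 kcal/mol. A single starting conformer lies behind the barrier.

The blind forecast of 22.0 kcal/mol for the barrier was 5.0 kcal/mol too low. The potential imitates ωB97M-V with def2-TZVPD.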